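`CC(=O)[CH:6]=[N+:9]=[N-:5].C1CC[C:3](=[S:2])CC1`

Five atoms make up the ring in which the bonds change: C6, N9 and N5 of the diazo compound `CC(=O)[CH:6]=[N+:9]=[N-:5]`, and S2 and C3 of the thiocarbonyl partner `C1CC[C:3](=[S:2])CC1`. The whole step is drawn as `CC(=O)[CH:6]=[N+:9]=[N-:5].C1CC[C:3](=[S:2])CC1>>CC(=O)[C@H:6]1[N:9]=[N:5][C:3]2(CCCCC2)[S:2]1`. As drawn, from left to right, this step is a 1,3-dipolar cycloaddition of a diazo compound to a thiocarbonyl group.

On the diazo side, C6 carries the acetyl group and one hydrogen, and it is joined to N9, the middle atom of the chain. N9 has the formal plus charge and N5, at the end of the chain, the formal minus charge. On the other side, C3 belongs to a saturated carbon ring and holds S2 by a double bond. Two bonds form: C6-S2 and N5-C3. C6-N9 drops to a single bond, and S2-C3 drops to a single bond. In the drawn product the formal charges are gone, C3 is a spiro centre shared by both rings, and C6 holds the acetyl group on the new ring, with N9 and N5 still joined by a double bond.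

A chemist planning this reaction wants the height of the climb and a view of how the two new bonds are made. Two conventions come in here. Energies are given in electronic energy at B3LYP-D3(BJ)/def2-SVP in the gas phase and a barrier is counted from the complex of the two partners, unless something else is named. For the bonds, bond orders are Wiberg bond orders in the IAO basis.

Going from the reactant end, the pairs to watch are C6 with S2 and N5 with C3: once 27% of the stretch of the path in which the bonds change lies behind, the electronic energy at B3LYP-D3(BJ)/def2-SVP in the gas phase has come to 12.8 kcal/mol above the complex of the two partners; C6-S2 measures 2.67 Å (bond order 0.12), N5-C3 measures 2.37 Å (0.15).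

Where does the transition state lie? The transition state comes at 48% of the stretch of the path in which the bonds change. The structure at that place is s-cis: the oxygen of the carbonyl group on C6 stands on the same side of its bond to C6 as the double bond C6-N9. How high is the climb to that structure? In the calculation the step has a barrier that comes to 16.1 kcal/mol above the complex of the two partners, in electronic energy at B3LYP-D3(BJ)/def2-SVP in the gas phase. Beside it stands a barrier that comes to 17.5 kcal/mol above the complex of the two partners, in electronic energy at ωB97M-V/def2-TZVP//B3LYP-D3(BJ)/def2-SVP in the gas phase.

How far have the two forming bonds come at the transition state? The two forming bonds have made 36% of their change in bond order at the transition state, on average: by that measure (under 40% early, over 60% late) it is early; where it lies on the way, in per cent of the stretch, is another measure. Which of N5-C3 and C6-S2 has come further there? N5-C3 and C6-S2 are about equally far along at the transition state. Over the path as a whole, do the two bonds change together or one after the other? Along the path N5-C3 and C6-S2 change together. The path runs in one stage. Where does each of the two reach half of its change? C6-S2 reaches half of its change at 58% of the stretch of the path in which the bonds change, and N5-C3 reaches half of its change at 57% of that stretch.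

Next, look again at C6-S2 and N5-C3: once 73% of the stretch of the path in which the bonds change lies behind, the electronic energy at B3LYP-D3(BJ)/def2-SVP in the gas phase has come to 8.0 kcal/mol above the complex of the two partners; C6-S2 measures 2.19 Å (bond order 0.68), N5-C3 measures 1.82 Å (0.70). The point at 73% of that stretch is not the path's end: its energy stands 20.5 kcal/mol above the minimum at the product end of the path. The calculation gives the step a reaction energy that comes to -12.5 kcal/mol between the minima at the two ends of the path, in electronic energy at B3LYP-D3(BJ)/def2-SVP in the gas phase. This step's reaction energy is better taken from ωB97M-V/def2-TZVP, which on the same geometries gives -20.1 kcal/mol.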